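The forecaster had the drawn structures, the list of bonds that change, and the method to be used. It had no energy, no geometry and no bond order from the calculation itself.

The starting material is `[H]/N=[C:8](/[C:4](=[O:5])[CH:7]=C)C(C)N`, a ketone whose carbonyl carbon C4 sits between the imine carbon C8 and the vinyl carbon C7. The products are `[C-]#[O+]` and `[H]/N=C(/C=C)C(C)N`. Reading the labelled reaction `[H]/N=[C:8](\C(C)N)[C:4](=[O:5])[CH:7]=C>>[O+:5]#[C-:4].[H]/N=[C:8](\C(C)N)[CH:7]=C`, C4-C8 breaks, C4-C7 breaks, and C8-C7 forms. The three carbons C4, C7 and C8 make up a ring of three atoms at the transition state. The carbon that bears the amino group hangs on C8 and takes no part in the bond changes.

The forecaster pictured the vinyl carbon sliding across from the carbonyl carbon onto the imine carbon while the carbonyl fragment leaves. It reasoned that a carbon-carbon bond would have to be swapped for a new one through a tight triangle of carbons with little orbital help, so the barrier should be very high. The forecaster thought that the vinyl group and the imine could spread out the developing electron density, and that the barrier should therefore lie below the worst saturated cases. The amino-bearing carbon was thought to matter little. On geometry, the forecaster expected the triangle to be roughly balanced about the migrating carbon. It expected the breaking bond to that carbon to be stretched well past a normal length, and it expected the forming bond to be slightly shorter since the carbon would already be partway across. The forecaster concluded that a balanced triangle and a nearly even energy balance would put the transition state in the middle of the path.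

Now to the optimised geometry, starting with the new bond. The saddle point has C8-C7 at 1.84 Å at the transition state, on the way to C8-C7 at 1.48 Å at the product end of the path. The blind forecast of 1.95 Å for C8-C7 at the transition state was 0.11 Å too long, which counts as a hit. The bond from the carbonyl carbon to the vinyl carbon begins as C4-C7 at 1.48 Å at the reactant end of the path, and the calculation finds C4-C7 at 1.96 Å at the transition state. On this distance, the forecast of 2.05 Å for C4-C7 was 0.09 Å too long, which counts as a hit. The third side of the triangle is a different matter: it goes from C4-C8 at 1.52 Å at the reactant end of the path to C4-C8 at 1.46 Å at the transition state.

Bond orders say how far each change has gone; by bond order is meant the Wiberg bond order in the IAO basis, by charge the IAO charge, at B3LYP-D3(BJ)/def2-SVP. Among the three sides, C4-C7 has covered 62% of the way to its product bond order at the transition state, and C8-C7 has covered 46% of the way to its product bond order. For the bond to the imine carbon, C4-C8 has covered -4% of the way to its product bond order. The sequence involving that bond is settled too: along the path C4-C7 changes before C4-C8, and along the path C8-C7 changes before C4-C8. Averaged over the triangle, the three forming and breaking bonds have made 35% of their change in bond order on average at the transition state. Concerning where the saddle point lies on the path, the blind forecast that the transition state would be central does not hold: the transition state is early.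

What remains is the height of the climb. Here energies are given in electronic energy at ωB97M-V/def2-TZVP//B3LYP-D3(BJ)/def2-SVP in the gas phase, unless something else is named, and a barrier is counted from the minimum at the reactant end of the path. The two ends of the path are separated by a reaction energy in electronic energy between the minima at the two ends of the path at ωB97M-V/def2-TZVP//B3LYP-D3(BJ)/def2-SVP in the gas phase that comes to 0.6 kcal/mol. For the loss of the carbonyl fragment the calculation gives a barrier in electronic energy above the minimum at the reactant end of the path at ωB97M-V/def2-TZVP//B3LYP-D3(BJ)/def2-SVP in the gas phase that comes to 86.1 kcal/mol. The blind forecast of 72.0 kcal/mol for the barrier in electronic energy above the minimum at the reactant end of the path at ωB97M-V/def2-TZVP//B3LYP-D3(BJ)/def2-SVP in the gas phase was 14.1 kcal/mol too low.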